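`O=[C:2]=[CH:7]Br.Fc1ccc([CH:8]=[O:1])cc1`

Start with what stands on the reacting atoms. C7 of the ketene partner bears a bromine and a hydrogen, and it is double-bonded to C2. C2 has no substituent of its own: it is the middle carbon of the chain, double-bonded to C7 on one side and to an oxygen on the other. This molecule is bromoketene, `O=[C:2]=[CH:7]Br`. The other molecule is para-fluorobenzaldehyde, `Fc1ccc([CH:8]=[O:1])cc1`. Its aldehyde carbon C8 bears a hydrogen and the aromatic ring, and it is double-bonded to O1. O1 carries nothing further. The fluorine stands on the ring carbon opposite the one that holds C8, so it is attached to no reacting atom.

The two molecules combine with no atom lost: `O=[C:2]=[CH:7]Br.Fc1ccc([CH:8]=[O:1])cc1>>O=[C:2]1[C@@H:7](Br)[C@@H:8](c2ccc(F)cc2)[O:1]1`. Two bonds form: C7-C8 joins the bromine-bearing carbon to the aldehyde carbon, and C2-O1 joins the middle carbon of the ketene to the aldehyde oxygen. C7-C2 drops to a single bond, and C8-O1 drops to a single bond.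

The product, `O=[C:2]1[O:1][C@H:8](c2ccc(F)cc2)[C@@H:7]1Br`, is a four-membered cyclic ester. Its ring holds three carbons and one oxygen. Going round it, the atoms run C2, C7, C8, O1 and back to C2. C2 is now the ester carbonyl carbon and keeps the oxygen it brought from the ketene, outside the ring. C7 keeps its bromine and its hydrogen and stands between C2 and C8. C8 keeps its hydrogen and its para-fluorophenyl group and stands next to O1. The fluorine stays on the aromatic ring, outside the four-membered ring. The drawing fixes the configuration at both C7 and C8.

As drawn, this reaction is a [2+2] cycloaddition of a ketene with a carbonyl compound to a beta-lactone; a card of that class is counted over 40 such reactions that we have computed ourselves, each with a path that joins its two ends; all of them pair a monosubstituted ketene with an aromatic aldehyde. The level is ωB97M-V/def2-TZVP//B3LYP-D3(BJ)/def2-SVP in the gas phase, the energies are electronic, and a barrier counts from the separated molecules. Eight of ten barriers of the card lie between 12.4 kcal/mol and 24.0 kcal/mol; the median is 19.0 kcal/mol. With each member left out in turn, the median of the others misses its barrier by 3.7 kcal/mol on the mean and comes within two kcal/mol for 30% of them. Made without this reaction, the estimate is 19.0 kcal/mol. Calculated, the barrier is 20.1 kcal/mol. That lies inside the span of the card's middle eight tenths. The estimate came out 1.1 kcal/mol too low, a miss smaller than the card's mean error of 3.7 kcal/mol. At the saddle point, for C7-C8 eight of ten of the card's reactions have 2.45 Å to 2.60 Å, the card estimates 2.55 Å, and the calculation gives 2.48 Å; for C2-O1 eight of ten of the card's reactions have 1.62 Å to 1.78 Å, the card estimates 1.70 Å, and the calculation gives 1.67 Å. Judged by how far the bond changes have come, the transition state is early.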